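On seeing `[H]/N=[CH:6]\[C:1](=C)[CH:4]=O`, the forecaster thought of a fragmentation done in one go. The molecule has to fall apart into `C=[C:1]=[C:6]=N` and `[CH2:4]=O`. As drawn, C6 and C4 both hang on C1, and H6 sits on C6. For the products to appear, C1-C4 breaks, C6-H6 breaks, and C4-H6 forms. The reacting atoms C6, C1, C4 and H6 make up a ring of four atoms at the transition state.

The forecaster reasoned that a hydrogen shift across so small a ring should be costly. It thought that the groups would give no help: H6 was pictured as firmly bound to the imine carbon, with no acidity worth the name. The forecaster argued that the aldehyde carbon would have to turn and change its hybridisation while letting go of C1, though that carbon is in fact trigonal in both the starting material and formaldehyde, so any such change could only be a passing one. The cumulated chain left behind was thought to be a high-energy species, so the forecaster expected products lying well above the starting material. From a costly ring and an unfavourable energy balance the forecaster concluded that the barrier should be high.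

On the look of the transition state, the forecaster reasoned that a step with such high-lying products should have a transition state resembling them. It pictured the carbon-carbon link as largely gone and the hydrogen as mostly handed over. The forecaster therefore guessed a late transition state. It expected H6 to sit stretched from both carbons, with its progress counted as greater toward C4.

Now to the computed geometry, beginning with the hydrogen on its way. In the starting material the optimised structure has C6-H6 measuring 1.10 Å at the reactant end of the path. At the saddle point the new contact shows up as C4-H6 measuring 1.30 Å at the transition state, against C4-H6 measuring 1.12 Å at the product end of the path. For this forming bond, the blind forecast of 1.45 Å for C4-H6 at the transition state came out 0.15 Å too long, which counts as a hit. The old bond to the imine carbon appears as C6-H6 measuring 1.85 Å. The forecast of 1.35 Å for C6-H6 came out 0.50 Å too short. The carbon-carbon bond is the third to look at: the calculation finds C1-C4 measuring 1.50 Å at the reactant end of the path and C1-C4 measuring 1.54 Å at the transition state.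

How far has each bond come? A word on definitions: charges are IAO charges and bond orders are Wiberg bond orders in the IAO basis, at B3LYP-D3(BJ)/def2-SVP. By that count, C4-H6 stands at 65% of its change in bond order at the transition state, and C6-H6 stands at 81% of its change in bond order. For the bond that joins the two fragments, C1-C4 stands at 13% of its change in bond order. That bond is thus much less broken than the forecaster had pictured. As for the sequence, along the path C6-H6 changes before C1-C4, and along the path C6-H6 and C4-H6 change together. Over the whole set, the three forming and breaking bonds have made 53% of their change in bond order on average at the transition state. On the position of the saddle point, the blind forecast that the transition state would be late does not hold: the transition state is central.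

What remains is the height of the climb. The convention is this: unless something else is named, an energy here is an electronic energy at ωB97M-V/def2-TZVP on geometries from B3LYP-D3(BJ)/def2-SVP in the gas phase, and a barrier is counted from the minimum at the reactant end of the path. The products come with a reaction energy of 45.9 kcal/mol in electronic energy between the minima at the two ends of the path at ωB97M-V/def2-TZVP//B3LYP-D3(BJ)/def2-SVP in the gas phase. To reach the saddle point the molecule faces an 87.2 kcal/mol barrier in electronic energy above the minimum at the reactant end of the path at ωB97M-V/def2-TZVP//B3LYP-D3(BJ)/def2-SVP in the gas phase. Set against that figure, the blind forecast of 78.0 kcal/mol for the barrier in electronic energy above the minimum at the reactant end of the path at ωB97M-V/def2-TZVP//B3LYP-D3(BJ)/def2-SVP in the gas phase came out 9.2 kcal/mol too low.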